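Start with the groups on the reacting atoms in the drawn step `[H]/N=C(/N)[C:2](N)([C:8]#N)[C-:5]=[NH2+:7]>>[H]/N=C(N)\[C:2](N)=[C:5](\[C:8]#N)[NH2:7]`: C2 carries an amino group, an amidine group, the cyano group through its carbon C8, and C5, while C5 has just C2 and N7 as neighbours. The class of this step gathers steps that start from one molecule, drawn from a public data set and recomputed alike, in each of which, as here, a carbon-carbon bond forms, a carbon-carbon bond breaks, a carbon-carbon single bond becomes a double bond and a carbon-nitrogen double bond becomes a single bond. Membership goes by the changing bonds and by which of them share an atom, not by what else the molecule bears; the largest member has 10 non-hydrogen atoms. The reactant is one molecule, neutral overall, drawn with a formal negative charge on C5 and a formal positive charge on N7, which bears two hydrogens. C5-N7 is drawn as a double bond and C2-C5 as a single bond. The cyano group shifts from C2 to the neighbouring C5: C2-C8 breaks and C5-C8 forms in the same step. C5-N7 drops to a single bond and C2-C5 rises to a double bond. At the saddle point, C2, C5 and C8 form a three-membered ring, with N7 outside it. The product is uncharged: the new double bond joins C2, which now bears the amino and amidine groups, to C5, which bears the cyano group and N7 as an amino group. Barriers from the minimum at the reactant end of the path, in electronic energy, in the gas phase, on geometries optimised at B3LYP-D3(BJ)/def2-SVP. This step's barrier is 27.4 kcal/mol at M06-2X/def2-TZVP and 29.6 kcal/mol at ωB97M-V/def2-TZVP: it moves by +2.2 kcal/mol. For that change the class's median is +2.1 kcal/mol over 137 steps computed alike; eight of ten lie between +1.2 kcal/mol and +2.8 kcal/mol; this step lies inside that span. For a next step of this class computed alike: add the class's median to the barrier at M06-2X/def2-TZVP and allow for 0.9 kcal/mol: in eight of ten or more of these steps the sum lay that near the barrier at ωB97M-V/def2-TZVP. This step's own two misses: 2.2 kcal/mol with nothing added, 0.1 kcal/mol with the median added (29.5 kcal/mol against 29.6 kcal/mol); the second is within the allowance. This step is itself among the 137 steps counted.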